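Begin with the bonds, and read them off the drawing: `[CH:9](=[CH2:4])COc1[c:1]cccc1C(NC(C1CCCCC1)=O)=O>>C1[C@H:9]([CH2:4])[c:1]2cccc(c2O1)C(=O)NC(=O)C1CCCCC1`. One bond has to form, C9-C1, and nothing has to break. Which other bond changes? C4-C9, the double bond of the allyl group, turns into a single bond. That leaves C4 as a methylene carbon bearing the unpaired electron.

In kind, the step is a closure of a five-membered ring by an aryl radical on an allyl group.

What sits around the reacting atoms? C1 is a carbon of the benzene ring, carrying no hydrogen, and it is the radical centre. Its neighbour in the ring bears the oxygen, and that oxygen holds a methylene group joined to C9. So the tether between C1 and C9 runs through that ring carbon, the oxygen and the methylene group. On the other side of the oxygen-bearing carbon stands a carbonyl group, linked through nitrogen to a second carbonyl group that carries a cyclohexyl ring. C9 bears one hydrogen, and C4 bears two.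

Now you have two questions. How far apart are C9 and C1 in the transition structure, and what has become of C4-C9 there? Take the pictures side by side. The reactant shows C4-C9 at 1.32 Å at the path's reactant end. The transition state has a C9-C1 length of 2.33 Å in the transition structure, alongside C4-C9 measuring 1.34 Å at the transition state. The product has C9-C1 at 1.52 Å at the path's product end, alongside C4-C9 measuring 1.48 Å at the path's product end.

How high is the climb to that transition state? Energies are gas-phase electronic energy, measured from the minimum at the start of the path. The neural network potential OrbMol v2 produced both geometries and energies. The calculation shows a barrier of 2.3 kcal/mol. And where does the step come out? You arrive at a -35.6 kcal/mol reaction energy, between the two end minima. One initial conformer underlies the barrier. The potential stands in for ωB97M-V/def2-TZVPD.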